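Notes to self on one step, drawn in full: `c1(ccc(O)c(c1)/[CH:6]=[N:11]\c1ccc(cc1)F)C1CCC(CC1)=C.[OH:9][C:10](=O)[C@@H]1CCC[N:7]1/[CH:4]=[CH:8]/C>>O=[C:10]([C@@H]1CCC/[N+:7]1=[CH:4]/[C@H:8](C)[C@H:6]([NH:11]c1ccc(cc1)F)c1cc(ccc1O)C1CCC(CC1)=C)[O-:9]`.

C6 is the imine carbon. It carries an aryl ring, and the ring carbon next to that attachment bears a hydroxyl group. N11, the imine nitrogen, carries a fluorophenyl ring. On the other partner, C8 carries a methyl group and is double-bonded to C4, and C4 is bonded to N7. That nitrogen belongs to the proline ring, and the ring carbon next to it bears the carboxylic acid group: C10, with O9 and H9 as its hydroxyl.

The change drawn is an addition of a proline enamine to an imine.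

Two bonds form, C6-C8 and N11-H9, and one breaks, H9-O9. In the reactants H9 sits on O9; in the product it sits on N11. Between the drawn sides, C4-C8 drops to a single bond, N7-C4 turns into a double bond, and C6-N11 drops to a single bond. The product carries a formal positive charge on N7 and a formal negative charge on O9.

What does the saddle point look like? How close are C6 and C8, and where does H9 sit between O9 and N11? The optimised structure shows lengths of 2.32 Å for C6-C8 and 1.04 Å for N11-H9 and 1.71 Å for H9-O9 in the transition state. For scale, the acid group shows H9-O9 measuring 0.99 Å at the path's start. The two new bonds show an N11-H9 distance of 1.02 Å at the path's product end and a C6-C8 distance of 1.59 Å at the product end of the path.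

Next, the bonds themselves: bond orders are of Wiberg's kind, by GFN2-xTB. How far has each one changed at the transition state? The three bonds that form or break show a C6-C8 bond order of 0.29 in the transition state, an N11-H9 bond order of 0.82 and an H9-O9 bond order of 0.07. The enamine portion shows a C4-C8 bond order of 1.43 and an N7-C4 bond order of 1.38. The imine bond shows a C6-N11 bond order of 1.37, and the acid group shows an O9-C10 bond order of 1.44.

Now the energies: barriers start from the separated molecules, as gas-phase electronic energy, unless said otherwise. Both geometries and energies were taken from a neural network potential named OrbMol v2.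

How high does the barrier lie? This step has a 7.3 kcal/mol barrier. And how do the two sides compare? The calculation reports a reaction energy of -11.7 kcal/mol between the separate, relaxed molecules of both sides. The barrier belongs to a single initial conformer. The potential mimics ωB97M-V in def2-TZVPD. A correction fitted to DFT on like steps lowered the energy of the saddle point by three tenths of a kcal/mol.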